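What does a pair of structures such as `O=[C:9]=[CH:5]Br` and `[CH2:1]=[CH:4]OCC` suggest before any number is at hand? The forecaster thought of a ring closure in which the two new bonds would not advance evenly. It reasoned that the central carbon C9 would be the site that draws density, because the carbonyl oxygen pulls density away from it. The forecaster argued that the natural partner for C9 would be the unsubstituted carbon C1, since the ether oxygen was thought to push density there. The pairing at hand joins C9 to C4, and the forecaster judged that positive character would then develop on C1, where the ethoxy group could not spread it. The forecaster expected the bromine on C5 to help somewhat, yet it expected that help to fall short of making up for the pairing. The barrier should on this reasoning lie above that of a well-paired case, while the forecaster thought that the reactivity of the bromine-bearing partner and an energy-releasing ring closure would keep it in check. For the geometry, the forecaster expected C9-C4 to be the further advanced contact. C5-C1 should stay the longer of the two, because the forecaster pictured C5 bonding only once its molecule had accepted density. With one bond partly made and the other hardly started, the forecaster concluded that the saddle point would be central.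

What has to be fixed before anything can be checked? The names, to begin with: partner A is `O=[C:9]=[CH:5]Br`, which bears C5 and C9, and partner B is `[CH2:1]=[CH:4]OCC`, which bears C1 and C4. As drawn, C5-C1 forms and C9-C4 forms, and the product carries a four-membered ring with a carbonyl group in it.

How long is the contact at C9 when the system reaches the top? The optimised saddle point has C9-C4 measuring 1.77 Å at the transition state. On this distance, the forecast of 2.02 Å for C9-C4 came out 0.25 Å too long. And the other contact? There the structure shows C5-C1 measuring 2.40 Å. The forecast of 2.50 Å for C5-C1 came out 0.10 Å too long, which counts as a hit.

A length alone does not tell how far a bond has come, so a measure is needed: bond orders are Wiberg bond orders in the IAO basis and charges are IAO charges, at B3LYP-D3(BJ)/def2-SVP. By that measure C9-C4 stands at 63% of its change in bond order at the transition state, while C5-C1 stands at 32% of its change in bond order. What does that make of the pair? In the calculation, on average the two forming bonds stand at 48% of their change in bond order. As for where the saddle point sits along the way, the blind forecast that the transition state would be central holds: the saddle point is central.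

Which way has charge moved by this point? The analysis says that partner A has taken up 0.22 e of charge at the transition state.

How high is the climb, and from where is it counted? The convention comes first: barriers are counted from the separated molecules; unless something else is named they are given in electronic energy, in the gas phase, at ωB97M-V/def2-TZVP//B3LYP-D3(BJ)/def2-SVP. The calculation then arrives at a barrier in electronic energy above the separated molecules at ωB97M-V/def2-TZVP//B3LYP-D3(BJ)/def2-SVP in the gas phase that comes to 27.7 kcal/mol. Set against that figure, the blind forecast of 22.0 kcal/mol for the barrier in electronic energy above the separated molecules at ωB97M-V/def2-TZVP//B3LYP-D3(BJ)/def2-SVP in the gas phase came out 5.7 kcal/mol too low.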